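What can be read off the drawings before any energy is asked for? Two furans, `Brc1ccoc1` and `N#Cc1ccoc1`, each meet the same vinyl ketone, `C=CC(=O)C(F)(F)F`. With its atoms labelled, the bromo reaction is `Br[c:1]1[cH:5][cH:4]o[cH:7]1.O=C(C(F)(F)F)[CH:6]=[CH2:8]>>O=C(C(F)(F)F)[C@@H:6]1[C@@H:4]2O[C@@H:7]([C:1](Br)=[CH:5]2)[CH2:8]1`, and the cyano reaction carries the same labels. C4-C6 and C7-C8 form. C6 bears the trifluoromethyl ketone and C8 is the methylene end. The one change is the group on C1: a bromine atom in one member, a cyano group in the other. C1 forms no new bond, but it is bonded to C7, an atom that does. So the change sits next to a reacting atom, not on one.

What might such a swap do? From the structures alone, the forecaster reasoned that the ketone partner would draw electrons from the furan. It expected the barrier to grow as the ring became poorer in electrons. The cyano group should drain the ring strongly, by induction and by conjugation. Bromine should withdraw by induction, but it would push lone-pair density back into the ring, and its net drain should be much smaller. The forecaster concluded that the bromo member would have the lower barrier and that the cyano member would be penalized by a definite gap.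

For the energies, barriers are counted from the separated molecules; unless something else is named they are given in electronic energy, in the gas phase, at ωB97M-V/def2-TZVP//B3LYP-D3(BJ)/def2-SVP. The members are compared by their exo transition states, and the endo ones are left out. The blind forecast that the bromo member would have the lower barrier holds: the barrier in electronic energy above the separated molecules at ωB97M-V/def2-TZVP//B3LYP-D3(BJ)/def2-SVP in the gas phase for the cyano member, 16.4 kcal/mol, is higher than that for the bromo member, 13.3 kcal/mol. On the size of the gap, the blind forecast of 2.0 kcal/mol for the gap by which the bromo member would lie below the other, both barriers taken in electronic energy above the separated molecules at ωB97M-V/def2-TZVP//B3LYP-D3(BJ)/def2-SVP in the gas phase, came out 1.1 kcal/mol too small, which counts as a hit. In the calculation, the barrier in electronic energy above the separated molecules at ωB97M-V/def2-TZVP//B3LYP-D3(BJ)/def2-SVP in the gas phase of the cyano member lies 3.1 kcal/mol above that of the bromo member.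

A barrier alone leaves open what happens at the transition state. The group stands next to C7, and the question goes to C7-C8, then to C4-C6. How long is each bond at that point? C4-C6 at the transition state of the bromo member, 2.57 Å, is longer than C7-C8, 1.89 Å, and C7-C8 at the transition state of the cyano member, 1.88 Å, is shorter than C4-C6, 2.57 Å.

A distance is one measure, and bond order is another: the bond orders are of Wiberg's kind, in the IAO basis, at B3LYP-D3(BJ)/def2-SVP. At the transition state of the bromo member, C7-C8 is further along than C4-C6, and at the transition state of the cyano member, C4-C6 is less advanced than C7-C8. Across the pair, the two members are about the same in the C4-C6 distance, the C7-C8 distance, the share of its change in bond order that C4-C6 has made and the share of its change in bond order that C7-C8 has made, all at the transition state.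

Where does each saddle point stand on its path? The transition state is central in both members. And where does the step end? The reaction energy in electronic energy between the separate, relaxed molecules of the two sides at ωB97M-V/def2-TZVP//B3LYP-D3(BJ)/def2-SVP in the gas phase for the cyano member, -13.6 kcal/mol, is higher than that for the bromo member, -16.5 kcal/mol.

A sceptic still asks about the barriers at the level of the geometries. The barrier in electronic energy above the separated molecules at B3LYP-D3(BJ)/def2-SVP in the gas phase for the bromo member, 7.6 kcal/mol, is lower than that for the cyano member, 10.0 kcal/mol.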